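The forecaster thought of a ring expansion on seeing `C/[N:9]=[NH+:1]/[CH2-:2].C[C:4]1(O)C[CH2:3]1>>C[N:9]1[NH:1][CH2:2][C:4](C)(O)C[CH2:3]1`. Partner A is `[CH2-:2]/[NH+:1]=[N:9]/C`, which bears N1, C2 and N9, and partner B is `C[C:4]1(O)C[CH2:3]1`, which bears C3 and C4. C2 is a methylene end with the formal negative charge, N1 carries the formal positive charge and a hydrogen, and N9 carries a methyl group. C4 carries a methyl group and a hydroxyl group, and C3 is a plain methylene. The third ring carbon stays bonded to both C3 and C4. Two bonds form, C4-C2 and C3-N9, and C4-C3 breaks, so the three-membered ring of partner B gives way to a six-membered ring holding both nitrogens.

The forecaster pictured the chain of partner A adding across that ring bond. The forecaster reasoned that the oxygen lone pair could stabilise positive character at C4 as the ring opened. It reasoned that C4 should accept the nucleophilic end of the chain, but mistook C2 for that end, supposing that the lone pair of N9 was tied up in the nitrogen-nitrogen double bond; in fact N9 keeps a lone pair, and in an azomethine imine such as partner A this terminal nitrogen is the nucleophilic end. The forecaster expected C4-C2 to be fairly short at the transition state, while C3-N9 would still be long and only beginning to form. The forecaster judged that the extent of bond making and breaking would place the transition state centrally on the path. The forecaster reasoned that the absence of an acceptor group on the ring should raise the barrier.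

Turning to the calculation, the path runs in one stage. At the saddle point the reacting atoms form a ring of five atoms. The optimised structure has C4-C2 measuring 1.56 Å at the product end of the path, against C4-C2 measuring 2.43 Å at the transition state. The forecast of 2.20 Å for C4-C2 was 0.23 Å too short. The second new bond comes next, with C3-N9 measuring 1.46 Å at the product end of the path, against C3-N9 measuring 2.36 Å at the transition state. The forecast of 2.60 Å for C3-N9 was 0.24 Å too long. The ring bond that breaks shows C4-C3 measuring 1.51 Å at the reactant end of the path and then C4-C3 measuring 2.12 Å at the transition state.

How far has each changing bond travelled? Here by bond order is meant the Wiberg bond order in the IAO basis, by charge the IAO charge, at B3LYP-D3(BJ)/def2-SVP. The forming bonds carry C4-C2 with a bond order of 0.29 at the transition state and C3-N9 with a bond order of 0.31, and the breaking ring bond carries C4-C3 with a bond order of 0.48. The chain of partner A shows C2-N1 with a bond order of 1.32 and N9-N1 with a bond order of 1.29. C4-C2 has covered 30% of the way to its product bond order, and C3-N9 has covered 31% of the way to its product bond order. C4-C3 has covered 50% of the way to its product bond order. C3-N9 and C4-C2 are about equally far along at the transition state, with a synchronicity of 0.82 at the transition state. The three forming and breaking bonds have made 37% of their change in bond order on average at the transition state. The blind forecast that the transition state would be central does not hold: the saddle point is early.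

What does it cost to reach this structure? Barriers are counted from the complex of the two partners; unless something else is named they are given in electronic energy, in the gas phase, at ωB97M-V/def2-TZVP//B3LYP-D3(BJ)/def2-SVP. Over the whole step the calculation gives a reaction energy in electronic energy between the minima at the two ends of the path at ωB97M-V/def2-TZVP//B3LYP-D3(BJ)/def2-SVP in the gas phase that comes to -54.7 kcal/mol. On the way up, the electronic distortion energy of partner B at B3LYP-D3(BJ)/def2-SVP in the gas phase, 50.3 kcal/mol, is larger than that of partner A, 8.3 kcal/mol. Between the two deformed fragments stands an electronic interaction energy of -9.7 kcal/mol between the two distorted partners at the transition state at B3LYP-D3(BJ)/def2-SVP in the gas phase.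

The height of the barrier is the last question. With the saddle point and the minima on both sides kept as optimised at B3LYP-D3(BJ)/def2-SVP, the barrier in electronic energy above the complex of the two partners in the gas phase comes to 58.1 kcal/mol at B3LYP-D3(BJ)/def2-SVP, 65.4 kcal/mol at M06-2X/def2-TZVP and 63.9 kcal/mol at ωB97M-V/def2-TZVP. The blind forecast of 35.0 kcal/mol for the barrier in electronic energy above the complex of the two partners at ωB97M-V/def2-TZVP//B3LYP-D3(BJ)/def2-SVP in the gas phase was 28.9 kcal/mol too low.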